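A: On seeing `Cc1ncsc1[C@H](c1ccccc1)[OH:1].CN(C)c1cc[n+:9]([C:7](C)=O)cc1.CC(C)C(=O)[O-:6]>>Cc1ncsc1[C@H](c1ccccc1)[O:1][C:7](C)=O.CC(C)C(=O)[OH:6].CN(C)c1cc[n:9]cc1`, the forecaster thought that the acetyl dimethylaminopyridinium should be a very strong electrophile. The drawing shows an acyl transfer from an acyl pyridinium ion to an alcohol, with a carboxylate taking the proton. The forecaster had the drawings, the bonds that change, the method and the questions, but no number.

B: What did it weigh for the barrier?

A: It expected the reactants to lie as a tight ion pair in the gas phase. The forecaster reasoned that the dimethylamino group should temper the electrophile somewhat. The forecaster also reasoned that the bare carboxylate should be a strong base in the gas phase, so the alcohol oxygen should become highly nucleophilic as the proton shifts. The main cost was expected to lie in reorganizing the ion pair and bending the acetyl group toward tetrahedral geometry. The forecaster concluded that these costs should set the barrier.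

B: And the look of the transition state?

A: The forecaster pictured the highest point as addition of the alcohol to the carbonyl with simultaneous deprotonation. It expected O1-C7 to be clearly longer than a normal single bond. The forecaster reasoned that an alkoxide-like oxygen should form only as the proton leaves, so proton transfer should be substantially under way. It expected O1-H1 to be stretched beyond its normal length, with the proton roughly shared between O1 and O6.

B: What comes out for the energy?

A: The zero is the path's first minimum, in gas-phase electronic energy; at the reactant end the molecules lie together as one complex. Behind structures and energies stands a neural network potential named OrbMol v2. The potential imitates ωB97M-V with def2-TZVPD. Each electronic energy includes a correction from a small network trained on like steps at the potential's target DFT level. The computation gives a barrier that comes to 7.9 kcal/mol, and the blind forecast of 9.0 kcal/mol for the barrier was 1.1 kcal/mol too high. The barrier counts from a single conformer and arrangement of the partners, and a lower one may exist.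

B: And the energy between the two sides?

A: This step carries a reaction energy of -14.1 kcal/mol between the minima at either end, the products staying together as one complex.

B: Now the new bond to the alcohol oxygen.

A: The optimised structure shows O1-C7 at 2.02 Å at the saddle point, and the forecast of 1.75 Å for O1-C7 came out 0.27 Å too short. For comparison, the product has O1-C7 of length 1.37 Å at the path's product end.

B: What about the bond to the pyridine nitrogen?

A: GFN2-xTB supplied the Wiberg bond orders. For the departing nitrogen, the computed geometries show C7-N9 measuring 1.46 Å at the path's start and C7-N9 at 1.50 Å at the transition state. The same saddle point gives a C7-N9 bond order of 0.86 and an O1-C7 bond order of 0.27.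

B: And the proton?

A: On the carboxylate side, the computed structures show H1-O6 measuring 1.16 Å in the transition structure, beside H1-O6 of length 0.98 Å at the path's product end. The bond to the carboxylate oxygen also has an H1-O6 bond order of 0.49 at the saddle point. On the alcohol side, the geometry begins with O1-H1 measuring 1.00 Å at the reactant end of the path. Next comes an O1-H1 bond order of 0.33 at the saddle point. The geometry there has O1-H1 measuring 1.26 Å in the transition structure, and the forecast of 1.25 Å for O1-H1 lay 0.01 Å too short. Electronic energies contain no zero-point energy, while a hydrogen moves in this step. The path ends with the pyridine off the carbon, and a shallow adduct in between cannot be ruled out at the reference level.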